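`CC(=O)N(C)[c:9]1ccc[c:8]([O:4][CH2:6][CH:1]=[CH2:3])[cH:5]1`

We begin at the ring, where the oxygen O4 sits on C8 and carries the allyl chain through C6, while C5 bears a hydrogen and stands between C8 and C9, the carbon that holds the amide nitrogen: `CC(=O)N(C)[c:9]1ccc[c:8]([O:4][CH2:6][CH:1]=[CH2:3])[cH:5]1>>CC(=O)N(C)[C:9]1=CC=C[C:8](=[O:4])[C@H:5]1[CH2:3][CH:1]=[CH2:6]`. Reading across the arrow, C5-C3 forms and O4-C6 breaks. On the drawing, C8-O4 rises to a double bond, and so does C6-C1. C1-C3 drops to a single bond, and in the ring C5-C8 and C9-C5 do the same. The step drawn here, read from left to right, is a Claisen-type [3,3]-sigmatropic rearrangement of an allyl vinyl or allyl aryl ether, sulfide or amine.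

What might we say before any energy is on the board? The forecaster reasoned that the ring pays for losing its benzene character in the product. The forecaster thought that the new carbonyl double bond and the new carbon-carbon single bond should repay part of that cost. It expected the product to lie below the reactant. The forecaster reasoned that the amide group on C9 should stand in the way of the allyl end arriving at C5. The forecaster argued that the boat shape of the transition state should add to the cost. It concluded that the barrier should stand above that of an unsubstituted aryl ether.

Let us agree on one convention before the climb: unless the sentence names something else, read every energy as electronic energy at ωB97M-V/def2-TZVP on geometries from B3LYP-D3(BJ)/def2-SVP in the gas phase and every barrier as measured from the reactant at its lowest located minimum. This step's numbers are for its boat transition state. How high is it, then? The calculation finds a 45.4 kcal/mol barrier in electronic energy above the reactant at its lowest located minimum at ωB97M-V/def2-TZVP//B3LYP-D3(BJ)/def2-SVP in the gas phase. The blind forecast of 37.0 kcal/mol for the barrier in electronic energy above the reactant at its lowest located minimum at ωB97M-V/def2-TZVP//B3LYP-D3(BJ)/def2-SVP in the gas phase came out 8.4 kcal/mol too low.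

Now we ask where the count starts. A second starting point gives a 43.0 kcal/mol barrier in electronic energy above the minimum at the reactant end of the path at ωB97M-V/def2-TZVP//B3LYP-D3(BJ)/def2-SVP in the gas phase.

Next we keep the structures and change the level. Level after level on the same structures (the saddle point and the minima on both sides, from B3LYP-D3(BJ)/def2-SVP), the barrier in electronic energy above the reactant at its lowest located minimum in the gas phase reads 38.1 kcal/mol at B3LYP-D3(BJ)/def2-SVP, 36.3 kcal/mol at B3LYP-D3(BJ)/def2-TZVP, 45.5 kcal/mol at M06-2X/6-311+G(d,p), 45.2 kcal/mol at ωB97X-D/def2-TZVP and 45.4 kcal/mol at ωB97M-V/def2-TZVP. We can also read each step away from the level of the geometry: in electronic energy in the gas phase, the change from B3LYP-D3(BJ)/def2-SVP to B3LYP-D3(BJ)/def2-TZVP//B3LYP-D3(BJ)/def2-SVP lowers the barrier, counted from the reactant at its lowest located minimum, by 1.8 kcal/mol. Next, in electronic energy in the gas phase, the change from B3LYP-D3(BJ)/def2-SVP to M06-2X/6-311+G(d,p)//B3LYP-D3(BJ)/def2-SVP raises the barrier, counted from the reactant at its lowest located minimum, by 7.4 kcal/mol. Then in electronic energy in the gas phase, the change from B3LYP-D3(BJ)/def2-SVP to ωB97X-D/def2-TZVP//B3LYP-D3(BJ)/def2-SVP raises the barrier, counted from the reactant at its lowest located minimum, by 7.1 kcal/mol.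

Last comes the medium around the molecule. The barrier, counted from the reactant at its lowest located minimum, falls by 2.5 kcal/mol on the way from the gas phase into a conductor-like polarizable continuum model of acetonitrile, at B3LYP-D3(BJ)/def2-SVP, in electronic energy. In the same way, the barrier, counted from the reactant at its lowest located minimum, falls by 2.0 kcal/mol on the way from the gas phase into the SMD (solvation model based on density) continuum model of acetonitrile, at B3LYP-D3(BJ)/def2-SVP, in electronic energy. We put the same question for the other medium: the barrier, counted from the reactant at its lowest located minimum, falls by 1.3 kcal/mol on the way from the gas phase into a conductor-like polarizable continuum model of toluene, at B3LYP-D3(BJ)/def2-SVP, in electronic energy. And with its second model, the barrier, counted from the reactant at its lowest located minimum, moves by 0.8 kcal/mol on the way from the gas phase into the SMD (solvation model based on density) continuum model of toluene, at B3LYP-D3(BJ)/def2-SVP, in electronic energy: the two values count as about the same.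

Where does the step lead? We write down a 9.0 kcal/mol reaction energy in electronic energy between the reactant and the product, each at its lowest located minimum at ωB97M-V/def2-TZVP//B3LYP-D3(BJ)/def2-SVP in the gas phase. The path gives an 8.9 kcal/mol reaction energy in electronic energy between the minima at the two ends of the path at ωB97M-V/def2-TZVP//B3LYP-D3(BJ)/def2-SVP in the gas phase. The calculation also shows a 10.3 kcal/mol reaction energy in electronic energy between the minima at the two ends of the path at B3LYP-D3(BJ)/def2-SVP in the gas phase. The blind forecast of -3.0 kcal/mol for the reaction energy in electronic energy between the reactant and the product, each at its lowest located minimum at ωB97M-V/def2-TZVP//B3LYP-D3(BJ)/def2-SVP in the gas phase came out 12.0 kcal/mol too low.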